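In `N#CC[C:9]#[N+:8][S-:6].C/[CH:3]=[N:2]/c1ccccc1>>C[C@@H:3]1[S:6][N:8]=[C:9](CC#N)[N:2]1c1ccccc1`, the bonds to make are C9-N2 and S6-C3. As drawn, from left to right, this step is a 1,3-dipolar cycloaddition of a nitrile sulfide to an imine.

Two molecules stand on the left. The nitrile sulfide `N#CC[C:9]#[N+:8][S-:6]` has a three-atom chain of C9, N8 and S6, with a triple bond between C9 and N8, a formal positive charge on N8 and a formal negative charge on S6. C9 carries a cyanomethyl group, a methylene carbon with a cyano group on it. The imine `C/[CH:3]=[N:2]/c1ccccc1` has its double bond between N2 and C3, drawn with the methyl group on C3 and the phenyl group on N2 on opposite sides of that bond. C3 also carries a hydrogen.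

One molecule stands on the right: `C[C@@H:3]1[S:6][N:8]=[C:9](CC#N)[N:2]1c1ccccc1`, a five-membered ring that runs S6, N8, C9, N2, C3 and back to S6. No bond is lost outright in the drawing. C9-N8 drops to a double bond, and N2-C3 drops to a single bond. S6 holds one bond on the left and two on the right. The formal charges on N8 and S6 are gone, and the product is drawn with no formal charge on any atom. C3 is a stereocentre in the product, and the drawing shows one configuration at it.

A reaction energy here is the product side's energy less the reactant side's, taken between the separate, relaxed molecules of the two sides; the level is B3LYP-D3(BJ)/def2-SVP in the gas phase, for geometries and harmonic frequencies too; in this class two molecules become one. This step's reaction energy: -47.5 kcal/mol in electronic energy, -43.6 kcal/mol with zero-point energy; the correction is +3.9 kcal/mol. Zero-point energy is what vibrations hold even at absolute zero; one molecule made from two has more vibrations than the two had together. Taking every class together, over 22,029 computed steps in which two molecules become one, none larger than 28 non-hydrogen atoms, the corrections have their median at +4.5 kcal/mol; +3.4 kcal/mol to +5.6 kcal/mol holds four in five; where no class is known, add 4.5 kcal/mol to the electronic reaction energy and keep a margin of 1.1 kcal/mol. That margin comes from the classes counted, most of them cycloadditions, and holds less often outside them. For the 69 steps counted in this class alone the correction has a median of +3.9 kcal/mol and spans +3.4 kcal/mol to +4.7 kcal/mol in four cases of five; the step told here stands inside that range. The finer rule puts the reaction energy with zero-point energy of a further step of the class at its electronic reaction energy plus 3.9 kcal/mol, margin 0.8 kcal/mol, that range's farthest reach from its median; what the margin covers is the correction's spread, not the error of a reaction energy. On this step, by the count of molecules alone, -47.5 kcal/mol plus 4.5 kcal/mol gives -43.0 kcal/mol, 0.6 kcal/mol from the computed -43.6 kcal/mol: inside the count's margin of 1.1 kcal/mol. With the class's median, -47.5 kcal/mol plus 3.9 kcal/mol, the estimate for this step, -43.6 kcal/mol, meets the computed value to the tenth; the nearer estimate is the class's.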